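The bonds to be made in `C/[CH:2]=[CH:4]/[CH:7]=[CH:9]/CO.C[CH:5]=[O:8]>>C[C@H:2]1[CH:4]=[CH:7][C@@H:9](CO)[O:8][C@@H:5]1C` are C2-C5 and C9-O8; C2-C4, C7-C9 and C5-O8 each drop to a single bond, and C4-C7 rises to a double bond. The step drawn here, read from left to right, is a hetero-Diels-Alder reaction of a diene with a heterodienophile.

The diene is `C/[CH:2]=[CH:4]/[CH:7]=[CH:9]/CO`, an open chain of six carbons with a hydroxyl group at one end. Its four reacting carbons run in the order C2, C4, C7, C9, and both of its double bonds are drawn trans. C2 carries a methyl group and one hydrogen. C9 carries a hydroxymethyl group and one hydrogen. C4 and C7, the two inner carbons, carry one hydrogen each. The heterodienophile is `C[CH:5]=[O:8]`, acetaldehyde. Its carbonyl carbon C5 carries a methyl group and one hydrogen, and its carbonyl oxygen O8 carries no other group.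

The new bond C2-C5 joins the methyl-bearing end of the diene to the carbonyl carbon, and the new bond C9-O8 joins the hydroxymethyl-bearing end to the carbonyl oxygen. At the saddle point the reacting atoms form a ring of six atoms, and the shape there is exo.

The product `C[C@H:2]1[CH:4]=[CH:7][C@@H:9](CO)[O:8][C@@H:5]1C` contains a six-membered ring of five carbons and one oxygen, with C4 and C7 as its alkene carbons. C2, C5 and C9 are now stereocentres, each drawn with a defined configuration: C2 and C5 each keep their methyl group, C9 keeps its hydroxymethyl group, and O8 is now an ether oxygen between C5 and C9.

Counted from the separated molecules: electronic energies, gas phase, geometries from B3LYP-D3(BJ)/def2-SVP throughout. 26.3 kcal/mol at B3LYP/def2-SVP, 17.5 kcal/mol at B3LYP-D3(BJ)/def2-SVP: this step's barrier moves by -8.8 kcal/mol between the two. Eight of ten of the 638 steps of its class computed alike show a move between -8.9 kcal/mol and -6.0 kcal/mol, with a median of -7.2 kcal/mol: this step lies inside that span. What to allow for on a next step of this class computed alike: 1.7 kcal/mol around the barrier at B3LYP/def2-SVP with the class's median added, as in eight of ten or more of these steps. Tried on this step: 19.1 kcal/mol expected, 17.5 kcal/mol found at B3LYP-D3(BJ)/def2-SVP: off by 1.6 kcal/mol, inside the allowance.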